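`[H]/N=[CH:7]\[CH:4]=O.C/[CH:6]=[CH:5]/C`

Which bonds have to be made and broken among C4, C5, C6 and C7? Read them off the reaction as drawn: `[H]/N=[CH:7]\[CH:4]=O.C/[CH:6]=[CH:5]/C>>[H]/N=[CH:7]\[CH:6](C)[CH:5](C)[CH:4]=O`. Its class: steps of two public data sets, computed anew, in which bonds between the same elements form, break and change their order in the same pattern.

What are the two molecules? Take the one with the nitrogen and the oxygen. It is a chain of four heavy atoms: nitrogen, C7, C4, oxygen. The nitrogen carries a hydrogen and a double bond to C7, so that end is an imine. C7 bears one hydrogen and a single bond to C4. C4 bears one hydrogen and a double bond to oxygen, so that end is an aldehyde. The other molecule is an alkene with the double bond C5-C6. C5 and C6 each bear one hydrogen and one methyl group, and you see the two methyl groups drawn trans across that double bond.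

What has to happen to these atoms? C4-C7, the single bond between the aldehyde carbon and the imine carbon, breaks. C5-C4 forms, a new bond from the alkene carbon C5 to the aldehyde carbon. C6-C7 forms, a new bond from the alkene carbon C6 to the imine carbon. C5-C6 drops to a single bond. And at the transition state? There C4, C5, C6 and C7 form a ring of four atoms.

What is new in the product? It is an open chain in which C6 and C5, each still bearing its hydrogen and its methyl group, stand between the imine carbon C7 and the aldehyde carbon C4. No bond to hydrogen changes, and the imine and aldehyde double bonds remain as drawn.

The geometries come from B3LYP-D3(BJ)/def2-SVP; the barriers, electronic energies in the gas phase, count from the separated molecules. This step's barrier reads 50.0 kcal/mol at M06-2X/def2-TZVP and 51.2 kcal/mol at ωB97M-V/def2-TZVP, a move by +1.2 kcal/mol. Among the 189 steps of its class computed alike the median move is +0.1 kcal/mol; between -1.0 kcal/mol and +1.5 kcal/mol lie eight of ten: this step lies inside that span. Between M06-2X/def2-TZVP and ωB97M-V/def2-TZVP the class's median move is small, +0.1 kcal/mol: on a next step of this class computed alike it is the allowance that counts: 1.4 kcal/mol around the barrier at M06-2X/def2-TZVP with the median added, as in eight of ten or more of these steps. This step's own sum, 50.1 kcal/mol, misses its barrier at ωB97M-V/def2-TZVP by 1.1 kcal/mol: within the allowance; taken as it is, the barrier at M06-2X/def2-TZVP misses that at ωB97M-V/def2-TZVP by 1.2 kcal/mol; this step is one of the 189 steps counted.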